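Which bonds have to be made and broken in `C[C:2]1(C)[CH:5]=[CH:1][C:6](c2ccc([N+](=O)[O-])cc2)=[CH:9][S:8]1>>C[C:2](C)=[CH:5]/[CH:1]=[C:6](/c1ccc([N+](=O)[O-])cc1)[CH:9]=[S:8]`?

As drawn, from left to right, this step is a six-electron ring opening of a 2H-thiopyran, in which the bond from sulfur to the saturated ring carbon breaks, to an open-chain thiocarbonyl compound with a cis middle double bond.

What does the ring look like at the start? Six atoms make it up: S8, C2, C5, C1, C6 and C9, with S8-C2 closing it. Sulfur is held by single bonds to C2 and C9. C5-C1 and C6-C9 are the two ring double bonds, and the single bond C1-C6 joins them. C2-C5 is a single bond as well.

What sits at the reacting atoms? C2 is the saturated ring carbon: it carries two methyl groups and no hydrogen. C6 carries a para-nitrophenyl group, a phenyl ring with its nitro group para to the bond to C6. C5, C1 and C9 carry one hydrogen each. S8 carries no substituent of its own.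

Which bond goes, and does any new link appear? S8-C2 breaks, and it is the one bond lost. No new bond arises between atoms that were unbonded in the reactant.

What happens to the double bonds? S8-C9 rises to a double bond. C6-C9 drops to a single bond. C1-C6 rises to a double bond. C5-C1 drops to a single bond. C2-C5 rises to a double bond.

What is new in the product? The ring is gone, and an open chain runs from C2 to S8. S8 is now a chain end, bonded to C9 alone. C2 is the other chain end, an alkene carbon with no bond to sulfur. Across C1-C6, C5 and C9 stand on the same side.

Measured from the reactant at its lowest located minimum, the two barriers share one level, B3LYP-D3(BJ)/def2-SVP, which also gave geometries and harmonic frequencies; the gas counts as ideal, 1 atm, 298.15 K; in this class one molecule passes through the saddle point.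

A Gibbs free energy of activation adds to the electronic barrier the changes in zero-point energy, thermal enthalpy and, times minus the temperature, entropy.

This step's barrier: 23.8 kcal/mol in electronic energy, 22.1 kcal/mol in free energy; the correction is -1.7 kcal/mol.

One molecule keeps its translation and nearly all its rotation: the entropy term alone comes to -0.3 kcal/mol.

53 steps of the class are counted: their median correction is -1.6 kcal/mol, and four of five run from -2.2 kcal/mol to -1.4 kcal/mol; this step's correction lies inside that range.

With only the electronic barrier of a further step in hand: take off 1.6 kcal/mol, keep 0.6 kcal/mol as margin; at least four of five counted steps lay inside.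

Tried on this step: 23.8 kcal/mol with 1.6 kcal/mol taken off comes to 22.2 kcal/mol; the calculation gives 22.1 kcal/mol: 0.1 kcal/mol off, inside the margin. With the geometries unchanged, a better level, ωB97M-V/def2-TZVP, gives this step an electronic barrier of 31.9 kcal/mol.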